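Exam question: along the path that leads from `[N-]=[N+]=O` and `C=C(COC)C(=O)OC` to `COC[C@@]1(C(=O)OC)CON=N1`, which bonds change, where does the transition state lie, and how high is the barrier?

Answer. At the reactant end every bond is as drawn in the two starting structures. In `[N-:9]=[N+:1]=[O:7]` a chain of three atoms runs from N9 through N1 to O7. N9 carries the formal negative charge, N1 the formal positive one, and both links of the chain are drawn as double bonds. In `COC[C:2](C(=O)OC)=[CH2:5]` the double bond joins C2 and C5. C5 is a methylene end, and C2 carries the ester group and a methoxymethyl group.

As drawn, from left to right, this step is a 1,3-dipolar cycloaddition of nitrous oxide to an alkene.

The product `COC[C@:2]1(C(=O)OC)[N:9]=[N:1][O:7][CH2:5]1` holds a ring of five atoms, which runs C2, N9, N1, O7, C5 and back to C2. Two bonds form: O7-C5 and N9-C2. Each of them joins one end of the chain to one end of the double bond. O7-N1 drops to a single bond, and C5-C2 drops to a single bond as well. N9-N1 stands double in both drawn structures. The ester group and the methoxymethyl group stay as drawn, and they hold none of the bonds that change.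

The structures leave three things open. At what share of the stretch in which the bonds change does the transition state stand? How high is the barrier? And how many stages does the path have?

Answering these takes energies and bond orders. For the energies, unless something else is named, an energy here is an electronic energy at B3LYP-D3(BJ)/def2-SVP in the gas phase, and a barrier is counted from the complex of the two partners. For the bonds, by bond order is meant the Wiberg bond order in the IAO basis, by charge the IAO charge.

The place to begin is the pair of gaps that must close, O7 to C5 and N9 to C2. 1% into the stretch of the path in which the bonds change, the electronic energy at B3LYP-D3(BJ)/def2-SVP in the gas phase stands at 11.8 kcal/mol above the complex of the two partners; O7-C5 is 2.42 Å long (bond order 0.06), N9-C2 is 2.52 Å long (0.04).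

Now to the top of the climb. The transition state lies at 48% of the stretch of the path in which the bonds change.

How high is that top? The calculation puts there a 25.9 kcal/mol barrier in electronic energy above the complex of the two partners at B3LYP-D3(BJ)/def2-SVP in the gas phase. Next to this comes a 29.4 kcal/mol barrier in electronic energy above the complex of the two partners at ωB97M-V/def2-TZVP//B3LYP-D3(BJ)/def2-SVP in the gas phase.

Where does this place the transition state between the two ends of the change? Judged by how far the bond changes have come, the transition state is central.

And the number of stages? The path has a single stage.

Across the top, the same two gaps are again the thing to look at, O7 to C5 and N9 to C2.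

49% into the stretch of the path in which the bonds change, the electronic energy at B3LYP-D3(BJ)/def2-SVP in the gas phase stands at 25.8 kcal/mol above the complex of the two partners; O7-C5 is 1.97 Å long (bond order 0.42), N9-C2 is 2.07 Å long (0.40). The point at 49% of that stretch is not the path's end: its energy stands 27.5 kcal/mol above the minimum at the product end of the path. The step has a reaction energy in electronic energy between the minima at the two ends of the path at B3LYP-D3(BJ)/def2-SVP in the gas phase that comes to -1.7 kcal/mol.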